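`CCOc1cc[c:6](-[c:7]2[n:5][o:8][c:4](=O)[o:3]2)cc1`

Which bonds have to be made and broken among C6, C7, N5, O8, C4 and O3 is read from the reaction as drawn: `CCOc1cc[c:6](-[c:7]2[n:5][o:8][c:4](=O)[o:3]2)cc1>>CCOc1cc[c:6]([N:5]=[C:7]=[O:3])cc1.O=[C:4]=[O:8]`. The step drawn here, read from left to right, is a loss of carbon dioxide from a dioxazolone to an isocyanate (the Lossen type). The left side is one neutral molecule, and its two rings are joined by the single bond C6-C7. One ring is a benzene ring. The other is a five-membered ring of two carbon atoms, two oxygen atoms and one nitrogen atom. In that ring C7 is bonded to N5 and O3, N5 to O8, and O8 and O3 each to C4. C4 also carries a carbonyl oxygen outside the ring, an atom without a label. The benzene ring holds an ethoxy group on the carbon para to C6. The right side is two neutral molecules. In the isocyanate, C6 of the ethoxy-substituted benzene ring is bonded to N5, N5 is doubly bonded to C7, and C7 is doubly bonded to O3. In carbon dioxide, C4 is doubly bonded to O8 and to the unlabelled oxygen. The one new bond is C6-N5, so C6 passes from C7 to N5. Three bonds are gone: C6-C7, N5-O8 and C4-O3. The two ring bonds among them cut the ring into a fragment of N5, C7 and O3 and a fragment of C4 and O8. C7-O3 rises to a double bond, and O8-C4 rises to a double bond. Electronic energies in the gas phase are used throughout; one set of geometries, optimised at B3LYP-D3(BJ)/def2-SVP, serves both levels; by reaction energy is meant the difference between the separate, relaxed molecules of the two sides. For this step the calculation gives a reaction energy of -39.6 kcal/mol at B3LYP-D3(BJ)/def2-SVP and of -43.5 kcal/mol at B3LYP-D3(BJ)/def2-TZVP: the reaction energy shifts by -3.9 kcal/mol. Over 256 counted steps of this class, the same change of level shifts the reaction energy by -3.9 kcal/mol in the median, by -4.5 kcal/mol to -3.5 kcal/mol in eight of ten; this step is among those counted and lies inside that span. On a further step of the class, the class's rule gives that step's reaction energy at B3LYP-D3(BJ)/def2-TZVP as the one at B3LYP-D3(BJ)/def2-SVP less 3.9 kcal/mol, with a margin of 0.6 kcal/mol, that span's farthest reach from its median; what the margin covers is the shift's spread among the counted steps, not the error of either level. Worked on this step, -39.6 kcal/mol less 3.9 kcal/mol makes -43.5 kcal/mol: the value at B3LYP-D3(BJ)/def2-TZVP, to the tenth.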